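`Fc1ccccc1[C:8]([CH2:2][O:6][CH:9]=[CH2:4])=[CH2:1]`

Bonds to make and break: C4-C1 has to form and O6-C2 has to break, in `Fc1ccccc1[C:8]([CH2:2][O:6][CH:9]=[CH2:4])=[CH2:1]>>Fc1ccccc1[C:8](=[CH2:2])[CH2:1][CH2:4][CH:9]=[O:6]`. The step drawn here, read from left to right, is a Claisen-type [3,3]-sigmatropic rearrangement of an allyl vinyl or allyl aryl ether, sulfide or amine. The reactant is a neutral ether, and O6 holds two different carbon arms. One arm is a vinyl group: O6 is bonded to C9, which carries one hydrogen and is double-bonded to C4, a methylene end. The other arm is the allyl part: O6 is bonded to C2, a methylene carbon, and C2 is bonded to C8, which is double-bonded to C1, a second methylene end. C8 is the one reacting atom with a substituent: it carries a phenyl ring with a fluorine on the ring carbon adjacent to the one bonded to C8. C1, C2 and C4 each carry two hydrogens. O6 bears nothing beyond its two carbons. C4-C1 forms between the two methylene ends, and O6-C2 breaks, which opens the ether. C9-O6 rises to a double bond, C2-C8 rises to a double bond, C4-C9 drops to a single bond and C8-C1 drops to a single bond. At the saddle point the reacting atoms C1, C8, C2, O6, C9 and C4 form a ring of six atoms, in a boat shape. The product `[CH2:2]=[C:8]([CH2:1][CH2:4][CH:9]=[O:6])c1ccccc1F` is an aldehyde and an isomer of the reactant: C9 now bears a carbonyl oxygen, O6, and C4 and C1 are a new pair of linked methylenes. C8 bears C2 as its new methylene end. The phenyl ring and its fluorine are drawn the same on both sides. The geometries come from B3LYP-D3(BJ)/def2-SVP; the barriers, electronic energies in the gas phase, count from the reactant at its lowest located minimum. This step's barrier reads 33.1 kcal/mol at B3LYP/def2-SVP and 29.2 kcal/mol at B3LYP-D3(BJ)/def2-SVP, a move by -3.9 kcal/mol. Eight of ten of the 2,091 steps of its class computed alike show a move between -5.2 kcal/mol and -1.6 kcal/mol, with a median of -3.3 kcal/mol: this step lies inside that span. A next step of this class computed alike: its barrier at B3LYP/def2-SVP plus the class's median, give or take 1.9 kcal/mol, is what to expect at B3LYP-D3(BJ)/def2-SVP: it held in eight of ten or more of these steps. This step's own sum, 29.8 kcal/mol, misses its barrier at B3LYP-D3(BJ)/def2-SVP by 0.6 kcal/mol: within the allowance.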